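`c1ccc([N+:1](=[CH2:3])[O-:8])cc1.COC[C:7]#[N:5]>>COC[C:7]1=[N:5][CH2:3][N:1](c2ccccc2)[O:8]1`

`COC(=O)C[N+:1](=[CH2:3])[O-:8].COC[C:7]#[N:5]>>COC[C:7]1=[N:5][CH2:3][N:1](CC(=O)OC)[O:8]1`

The two reactions shown share their class: either one, taken from left to right as drawn, is a 1,3-dipolar cycloaddition of a nitrone to a cyano group.

The single change between the two reactions is the group on N1: a phenyl ring in the phenyl member, a (methoxycarbonyl)methyl group in the (methoxycarbonyl)methyl member. On the left-hand side of each reaction stand two molecules. One is the nitrone, in which N1 bears a formal positive charge and holds a double bond to the methylene carbon C3 and a single bond to O8, which bears a formal negative charge. The other carries the cyano group, with a triple bond between C7 and N5 and a methoxymethyl group on C7. On the right-hand side stands one neutral molecule with a ring of five atoms, in the sequence N1, C3, N5, C7, O8. In both members the right-hand side has two new bonds: C3-N5 forms and O8-C7 forms. C3-N1 drops to a single bond, and N5-C7 is a double bond on the right-hand side. The changed group stands directly on N1 on each side, on an atom whose bonds change. In the (methoxycarbonyl)methyl member a methylene carbon joins N1 to the ester group, which lies further off.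

One definition serves both members: right-hand side less left-hand side, taken between the separate, relaxed molecules of the two sides; the four numbers rest on the structures optimised at B3LYP-D3(BJ)/def2-SVP, on which the harmonic frequencies are computed at the same level; only the kind of energy changes; level and medium stay B3LYP-D3(BJ)/def2-SVP and the gas phase; which member has the lower, that is the more negative, reaction energy is said only for differences above 1.0 kcal/mol; in the free energies the temperature is 298.15 K and each molecule is an ideal gas at 1 atm; both reactions join two molecules into one; the entropy lost with the free motion of two molecules enters only the free energy, with a plus sign. The phenyl member's reaction energy in electronic energy amounts to -32.8 kcal/mol, the (methoxycarbonyl)methyl member's to -32.0 kcal/mol; with a difference of 0.8 kcal/mol no lower member is named. The reaction energies in free energy are -15.6 kcal/mol (the phenyl member) and -13.9 kcal/mol (the (methoxycarbonyl)methyl member), so that the phenyl member lies 1.7 kcal/mol lower. The difference, the (methoxycarbonyl)methyl member's reaction energy less the phenyl member's, is itself a reaction energy: that of a formal exchange, the (methoxycarbonyl)methyl member's reaction run forwards and the phenyl member's run backwards. On going from electronic energy to free energy the reaction energy of the phenyl member shifts by +17.2 kcal/mol, the one of the (methoxycarbonyl)methyl member by +18.1 kcal/mol; the difference reads +0.8 kcal/mol in electronic energy and +1.7 kcal/mol in free energy and so changes by 0.9 kcal/mol. From 43 reactions of this class 48 pairs were formed and counted: a reaction energy shifts by 16.5 kcal/mol in the median, a difference by 0.4 kcal/mol (sizes only); eight in ten differences change by 0.7 kcal/mol at most; of 27 pairs with a lower member in electronic energy, that member is still the lower in free energy in 26, the other one in none, and the call is too close in 1; the pairs counted for the class include this pair. In the case of one more pair from this class, take the difference as it stands in electronic energy and use that value in free energy: eight pairs out of ten stay within 0.7 kcal/mol; the lower member stays the lower in 26 of 27 pairs that can be ranked; one reaction energy alone shifts by 16.5 kcal/mol in the median, at least double the 0.4 kcal/mol of a difference; agreement between the two settings is counted; the accuracy of the harmonic treatment is a separate matter. For this pair the rule is off by 0.9 kcal/mol, a miss outside the 0.7 kcal/mol that covers eight pairs in ten; no ranking can be given in electronic energy; in free energy the phenyl member is the lower.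

How often such an estimate holds was counted on some computed cases of the class; for further cases it may hold less often.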